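Question: for the step `CC[S:2][O:1][CH2:6][C:4]#[C:3]c1ccccc1>>CC[S@@:2](=[O:1])[C:3](c1ccccc1)=[C:4]=[CH2:6]`, which bonds change between which labelled atoms, and what barrier does the calculation give?

The ring of the reacting atoms at the saddle point has five atoms, S2, O1, C6, C4 and C3, and every bond that changes lies on it. As drawn, from left to right, this step is a [2,3]-sigmatropic rearrangement of a propargylic sulfenate to an allenyl sulfoxide.

The reactant `CC[S:2][O:1][CH2:6][C:4]#[C:3]c1ccccc1` is a neutral open chain. An ethyl group stands on S2, a sulfur atom with two single bonds. S2 is bonded to O1, and O1 is bonded to C6, a methylene carbon with two hydrogens. C6 is bonded to C4, C4 and C3 are joined by a triple bond, and C3 carries the phenyl group. Neither C3 nor C4 bears a hydrogen. S2 and C3 share no bond in the reactant: three atoms, O1, C6 and C4, stand between them along the chain.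

One bond forms, C3-S2, and one bond breaks, C6-O1. Three further bonds change their order. C4-C6, a single bond in the reactant, rises to a double bond. O1-S2, also a single bond in the reactant, rises to a double bond. C3-C4, a triple bond in the reactant, is a double bond in the product. The ethyl group and the phenyl group hold no bond that changes.

New in the product `[CH2:6]=[C:4]=[C:3](c1ccccc1)[S@:2](=[O:1])CC` is the chain C3, C4, C6 with its two adjacent double bonds, C6 being a methylene end and C3 bearing sulfur and the phenyl group. S2 now bears three groups and is drawn as a stereocentre, and O1 is bonded to S2 alone.

B3LYP-D3(BJ)/def2-SVP, gas phase, for energies, geometries and harmonic frequencies alike; in this class one molecule passes through the saddle point, and both barriers count from the reactant at its lowest located minimum. Added here is the change in zero-point energy, the energy that a molecule's vibrations keep even at absolute zero. This reaction's barrier: 21.7 kcal/mol in electronic energy, 20.1 kcal/mol with zero-point energy; the correction is -1.6 kcal/mol. 66 reactions of the class are counted: their median correction is -1.5 kcal/mol, and four of five run from -1.8 kcal/mol to -1.3 kcal/mol. Among these reactions a correction of -1.5 kcal/mol brought the electronic barrier to the one with zero-point energy, within a margin of 0.3 kcal/mol, in at least four cases in five. Here: 21.7 kcal/mol less 1.5 kcal/mol leaves 20.2 kcal/mol, against 20.1 kcal/mol computed: 0.1 kcal/mol apart, inside the margin.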